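`CC[c:6]1o[cH:3][cH:9][cH:4]1.C[N:2]=[O:8]`

An ethyl group sits on C6 of the furan `CC[c:6]1o[cH:3][cH:9][cH:4]1`, and it is the one substituent on the ring. C6 is one of the two ring carbons bonded to the ring oxygen. The other, C3, carries a hydrogen atom, as do the two ring carbons between them: C4, the neighbour of C6, and C9, the neighbour of C3. The partner is nitrosomethane `C[N:2]=[O:8]`, with a methyl group on N2. N2 is doubly bonded to O8, and O8 carries no substituent.

The whole change is drawn as `CC[c:6]1o[cH:3][cH:9][cH:4]1.C[N:2]=[O:8]>>CC[C@:6]12O[C@H:3]([CH:9]=[CH:4]1)[O:8][N:2]2C`. Two bonds form: C6-N2 forms at the ethyl-bearing carbon, and C3-O8 forms at the other carbon bonded to the ring oxygen. Within the furan ring, C6-C4 drops to a single bond, C9-C3 drops to a single bond, and C4-C9 rises to a double bond. In the partner, N2-O8 drops to a single bond. Every connection between atoms in the two starting molecules is still present in the product.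

The product `CC[C@:6]12O[C@H:3]([CH:9]=[CH:4]1)[O:8][N:2]2C` is a bridged bicycle with C6 and C3 as its bridgeheads. Three bridges link them: the ring oxygen alone, the two carbons C4 and C9, and the two heteroatoms N2 and O8. The two-atom bridges make up a six-membered ring of C6, N2, O8, C3, C9 and C4. The ethyl group stays on C6, which is now bonded to four non-hydrogen atoms: the ethyl carbon, the ring oxygen, C4 and N2. The hydrogen atom stays on C3. The methyl group stays on N2, so the ethyl and methyl groups stand on adjacent atoms of the product. O8 still carries no group and links N2 to C3.

As drawn, this reaction is a hetero-Diels-Alder reaction of a diene with a heterodienophile; a card of that class is counted over 54 such reactions that we have computed ourselves, each with a path that joins its two ends; all of them are computed here along the path that takes the exo approach, form pairings other than those of a cyclopentadiene, a furan, butadiene or a 1-substituted open-chain diene with an aliphatic aldehyde, and have 7 to 10 non-hydrogen atoms in all. A barrier counts from the separated molecules; all energies are electronic, at ωB97M-V/def2-TZVP//B3LYP-D3(BJ)/def2-SVP in the gas phase. On the card the middle eight tenths of the barriers run from 19.9 kcal/mol to 29.4 kcal/mol, around a median of 22.3 kcal/mol. With each member left out in turn, the median of the others misses its barrier by 2.8 kcal/mol on the mean and comes within two kcal/mol for 52% of them. Left out in its turn, this reaction is given 22.3 kcal/mol. The calculation gives a barrier of 22.1 kcal/mol. This barrier lies inside the span in which eight of ten of the card's barriers lie. The estimate missed by 0.2 kcal/mol, too high; that is smaller than the card's mean error of 2.8 kcal/mol. At the saddle point, for C6-N2 eight of ten of the card's reactions have 1.74 Å to 2.08 Å, the card estimates 1.95 Å, and the calculation gives 1.75 Å; for C3-O8 eight of ten of the card's reactions have 2.00 Å to 2.30 Å, the card estimates 2.19 Å, and the calculation gives 2.12 Å. As judged by how far its bonds have changed, the saddle point is central.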